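Look with me at the groups that sit on or next to the reacting atoms in this reaction: `COC/[CH:6]=[CH:5]/[CH2:7][N+:1](C)(C)[O-:9]>>COC[C@@H:6]([CH:5]=[CH2:7])[O:9][N:1](C)C`. The step drawn here, read from left to right, is a [2,3]-Meisenheimer rearrangement of an allylic amine oxide. What do you find on the left? N1 has the formal positive charge and bears two methyl groups, the oxygen O9 with the formal negative charge, and the methylene carbon C7. C7 is joined to C5, which carries one hydrogen, and C5 is double-bonded to C6. And what sits on C6? One hydrogen and a methoxymethyl group. Walk from O9 through N1, C7 and C5 and you arrive at C6, the carbon with that ether side chain. Which bonds change? C6-O9 forms and C7-N1 breaks. C5-C7 rises to a double bond, and C6-C5 drops to a single bond. What is new in the product? C7 is now the methylene end of a vinyl group, and C6 bears that vinyl group through C5, the methoxymethyl group, one hydrogen and O9, which makes it a drawn stereocentre. N1 has lost C7, and N1 and O9 are both formally neutral. The two barriers are taken from the reactant at its lowest located minimum; one level serves throughout, B3LYP-D3(BJ)/def2-SVP, for geometries and harmonic frequencies too; free energies are for an ideal gas at 1 atm, 298.15 K; in this class one molecule passes through the saddle point. A Gibbs free energy of activation adds to the electronic barrier the changes in zero-point energy, thermal enthalpy and, times minus the temperature, entropy. This step's barrier: 9.0 kcal/mol in electronic energy, 7.7 kcal/mol in free energy; the correction is -1.3 kcal/mol. 91 steps counted for the class: a median correction of -1.2 kcal/mol, four in five between -2.1 kcal/mol and -0.3 kcal/mol; this step's correction lies inside that range. To estimate a further step of this class, take 1.2 kcal/mol off its electronic barrier and expect to be within 0.9 kcal/mol, as for at least four in five counted steps. What the median correction gives here, 7.8 kcal/mol, misses the computed 7.7 kcal/mol by 0.1 kcal/mol: inside the margin. On the same geometries the more reliable ωB97M-V/def2-TZVP gives this step an electronic barrier of 19.6 kcal/mol.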